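`CC[S@H+:8][SiH2-:9]`

What happens at the reacting atoms in this step, and what should I keep in mind about its barrier?

Start with what sits on the two reacting atoms in the drawing: S8 carries an ethyl group and H8, Si9 carries two further hydrogens, and S8 and Si9 are bonded to each other, as in `CC[S@H+:8][SiH2-:9]>>CC[S:8][SiH3:9]`.

The step drawn here, read from left to right, is a shift of a hydrogen from sulfur to silicon in the Lewis adduct of a silylene with a single thiol molecule, the second half of the insertion into the S-H bond, computed in the gas phase.

The molecule on the left is the adduct of ethanethiol and the parent silylene, one species with a formal positive charge on S8 and a formal negative charge on Si9, each atom with three bonds. The molecule on the right is ethyl silyl sulfide, which carries no formal charges. The S8-H8 bond breaks and the Si9-H8 bond forms, as H8 passes from S8 to Si9. In the product S8 has two bonds, to the ethyl group and to Si9, and Si9 has four, to S8 and three hydrogens.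

The geometries are those optimised in the gas phase, and a solvent model enters by single-point energies on them; one level serves throughout, B3LYP-D3(BJ)/def2-SVP, and the energies are electronic; the zero of every barrier is the reactant at its lowest located minimum. In the gas phase this step's barrier is 15.9 kcal/mol; in a conductor-like polarizable continuum model of acetonitrile it is 20.6 kcal/mol: a change of +4.7 kcal/mol. Looking at all 141 counted steps of this class, eight of ten shifts lie from +2.8 kcal/mol to +4.6 kcal/mol, around a median of +3.7 kcal/mol; this step is one of the counted; it lies above that span. If a further step of this class is in question, the class's rule gives that step's barrier in the conductor-like model of acetonitrile as the one in the gas phase plus 3.7 kcal/mol; the margin on that is 0.9 kcal/mol, the span's greatest distance from the median; the margin tells how well the one medium's barrier can stand in for the other's, nothing on the continuum model's accuracy. With this step's own numbers the rule reads 15.9 kcal/mol plus 3.7 kcal/mol, or 19.6 kcal/mol; computed in the conductor-like model of acetonitrile, the barrier is 20.6 kcal/mol; the two lie 1.0 kcal/mol apart, outside the margin; the barrier in the gas phase, left as it is, lies 4.7 kcal/mol from the value computed in the conductor-like model of acetonitrile.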